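`C/[N:1]=[CH:5]/[CH:7]=[C:9](/c1cccc([N+](=O)[O-])c1)[CH3:6]`

C6 is a methyl carbon sitting on C9, and C9 also carries the nitrophenyl ring, with its nitro group meta. N1 holds a methyl group of its own and is double-bonded to C5. C5 links through C7 to C9, and C9-C7 is drawn double. H6 starts out on C6.

The step as drawn: `C/[N:1]=[CH:5]/[CH:7]=[C:9](/c1cccc([N+](=O)[O-])c1)[CH3:6]>>C[NH:1]/[CH:5]=[CH:7]\[C:9](c1cccc([N+](=O)[O-])c1)=[CH2:6]`

The step drawn here, read from left to right, is a [1,5] sigmatropic shift of hydrogen from a methyl group, cis to the imine carbon and facing the lone pair of nitrogen, to the nitrogen of a 1-azadiene, giving a dienamine.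

Reading the drawing: H6-C6 breaks and H6-N1 forms. C5-N1 drops to a single bond, C7-C5 rises to a double bond, C9-C7 drops to a single bond and C6-C9 rises to a double bond.

How high should the climb be? The forecaster reasoned that H6-C6 would be largely broken at the saddle point while H6-N1 would be only partly formed. It thought the chain would have to twist to bring C6 and N1 close. The forecaster judged nitrogen a better hydrogen acceptor than carbon, so the barrier should sit somewhat below that of a hydrocarbon shift.

And the balance of the two ends? The forecaster reasoned that a weaker carbon-carbon double bond would replace the imine double bond. It thought the nitrogen lone pair and the aryl ring would both conjugate with the new diene. These effects should nearly cancel, and the forecaster expected the terminal methylene to leave the product above the reactant.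

Convention for these notes: the level is ωB97M-V/def2-TZVP//B3LYP-D3(BJ)/def2-SVP in the gas phase, the energies are given in electronic energy and a barrier is counted from the reactant at its lowest located minimum, unless something else is named.

The calculation gives a barrier of 27.4 kcal/mol above the reactant at its lowest located minimum, in electronic energy at ωB97M-V/def2-TZVP//B3LYP-D3(BJ)/def2-SVP in the gas phase. The blind forecast of 33.0 kcal/mol for the barrier in electronic energy above the reactant at its lowest located minimum at ωB97M-V/def2-TZVP//B3LYP-D3(BJ)/def2-SVP in the gas phase came out 5.6 kcal/mol too high.

Now the same saddle point in other kinds of energy. Zero-point energy comes in next and leaves a barrier of 24.7 kcal/mol above the reactant at its lowest located minimum, in electronic energy with zero-point energy at ωB97M-V/def2-TZVP//B3LYP-D3(BJ)/def2-SVP in the gas phase. Enthalpy leaves a barrier of 24.1 kcal/mol above the reactant at its lowest located minimum, in enthalpy at ωB97M-V/def2-TZVP//B3LYP-D3(BJ)/def2-SVP in the gas phase. Free energy brings a barrier of 25.4 kcal/mol above the reactant at its lowest located minimum, in free energy (harmonic, 1 atm) at ωB97M-V/def2-TZVP//B3LYP-D3(BJ)/def2-SVP in the gas phase. Treating the low modes after Grimme brings a barrier of 25.3 kcal/mol above the reactant at its lowest located minimum, in free energy (low modes after Grimme, 1 atm) at ωB97M-V/def2-TZVP//B3LYP-D3(BJ)/def2-SVP in the gas phase.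

The standard state of a free energy says at which reference concentration every dissolved species is counted. Switching the standard state, the harmonic treatment has a barrier of 25.4 kcal/mol above the reactant at its lowest located minimum, in free energy (harmonic, 1 M) at ωB97M-V/def2-TZVP//B3LYP-D3(BJ)/def2-SVP in the gas phase. The Grimme treatment has a barrier of 25.3 kcal/mol above the reactant at its lowest located minimum, in free energy (low modes after Grimme, 1 M) at ωB97M-V/def2-TZVP//B3LYP-D3(BJ)/def2-SVP in the gas phase.

Next, the zero of the count. The count can also start at the minimum at the reactant end of the path, and that gives a barrier of 27.6 kcal/mol above the minimum at the reactant end of the path, in electronic energy at ωB97M-V/def2-TZVP//B3LYP-D3(BJ)/def2-SVP in the gas phase.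

Last, where the step leads. The step has a reaction energy that comes to 1.7 kcal/mol between the reactant and the product, each at its lowest located minimum, in electronic energy at ωB97M-V/def2-TZVP//B3LYP-D3(BJ)/def2-SVP in the gas phase. The blind forecast of 4.0 kcal/mol for the reaction energy in electronic energy between the reactant and the product, each at its lowest located minimum at ωB97M-V/def2-TZVP//B3LYP-D3(BJ)/def2-SVP in the gas phase came out 2.3 kcal/mol too high. The path itself has a reaction energy that comes to 1.9 kcal/mol between the minima at the two ends of the path, in electronic energy at ωB97M-V/def2-TZVP//B3LYP-D3(BJ)/def2-SVP in the gas phase. I also note a reaction energy that comes to 2.0 kcal/mol between the minima at the two ends of the path, in electronic energy at B3LYP-D3(BJ)/def2-SVP in the gas phase.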